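Take the reaction as drawn, `[CH:9]#[N+:1][CH2-:4].C1COC(C[C:5]#[CH:2])O1>>C1COC(C[C:5]2=[CH:2][CH2:4][N:1]=[CH:9]2)O1`, and ask which groups sit on the reacting atoms. The step drawn here, read from left to right, is a 1,3-dipolar cycloaddition of a nitrile ylide to an alkyne. What do you find on the nitrile ylide? Its heavy atoms run C9, N1, C4: C9 carries one hydrogen and a triple bond to N1, N1 carries the formal positive charge, and C4 is a methylene end with the formal negative charge. And on the alkyne? You have a terminal alkyne: C2 carries a hydrogen, while C5 carries a methylene group leading to the ring carbon that stands between the two oxygens of a dioxolane. Which bonds must form? Two: C9-C5 forms between the hydrogen-bearing carbon of the ylide and the substituted alkyne carbon, and C4-C2 forms between the methylene end and the terminal alkyne carbon. C5-C2 drops to a double bond. The product is a five-membered ring of C5, C2, C4, N1 and C9, in which N1 has a double bond to C9 and no formal charge. All barriers rest on electronic energies from B3LYP-D3(BJ)/def2-SVP; every barrier is taken from the separated molecules; every structure stays as optimised in the gas phase; a solvent model changes the energy alone. For this step a barrier of 7.8 kcal/mol in the gas phase stands beside one of 8.8 kcal/mol in a conductor-like polarizable continuum model of toluene; the shift with the change of medium is +1.0 kcal/mol. Across the 305 steps counted in this class, eight of ten shifts lie from +0.6 kcal/mol to +1.4 kcal/mol, around a median of +1.0 kcal/mol; this step is one of the counted; it lies within that span. When a further step of the class is taken up, add 1.0 kcal/mol to the value in the gas phase, and the result estimates that step's barrier in the conductor-like model of toluene; the margin on that is 0.4 kcal/mol, the farthest that the span runs from its median; such a margin leaves the continuum model's own error aside. For the step at hand, 7.8 kcal/mol plus 1.0 kcal/mol gives 8.8 kcal/mol, the very value computed in the conductor-like model of toluene, to the tenth; with nothing added the gap would be 1.0 kcal/mol.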